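Bonds to make in `C/[N:7]=[N+:5](\C)[N-:2]c1cc(F)cc(F)c1.[CH:6]#[CH:1]>>C[N:7]1[N:5](C)[N:2](c2cc(F)cc(F)c2)[CH:1]=[CH:6]1`: N7-C6 and N2-C1; nothing breaks outright, though N7-N5 drops to a single bond and C6-C1 drops to a double bond. As drawn, from left to right, this step is a 1,3-dipolar cycloaddition of an azimine to an alkyne. Left side, the azimine: an open chain of three nitrogens, N7, N5 and N2, with N5 in the middle. N7 is the doubly bonded end of the chain and carries a methyl group. N5 carries the formal plus charge and a second methyl group. N2 is the other end: it carries the formal minus charge and is bonded to a phenyl ring with two fluorines, each meta to N2. Also on the left, the alkyne is plain ethyne: C1 and C6 joined by the triple bond, with one hydrogen on each. Its two carbons are alike as drawn; the pairing with N2 and N7 is what tells C1 from C6. Right side, one neutral molecule, with no formal charge left on N5 or N2. It is a ring of five atoms, three nitrogens in a row and two carbons, running N7, N5, N2, C1, C6 and closing back on N7. Methyl-bearing N7 is now bonded to C6, and aryl-bearing N2 to C1. Each of the three nitrogens has three single bonds and no double bond.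
By reaction energy is meant the difference between the separate, relaxed molecules of the two sides; the comparison is of electronic energies in the gas phase; one set of geometries, optimised at B3LYP-D3(BJ)/def2-SVP, serves both levels. For this step the calculation gives a reaction energy of -57.7 kcal/mol at B3LYP-D3(BJ)/def2-SVP and of -49.8 kcal/mol at B3LYP-D3(BJ)/def2-TZVP: a shift of +7.9 kcal/mol. Among the 413 steps counted for this class, the same change of level shifts the reaction energy by +9.5 kcal/mol in the median, by +7.8 kcal/mol to +11.4 kcal/mol in eight of ten; this step, one of those counted, lies inside that span. With a further step of this class in hand, the estimate of the reaction energy at B3LYP-D3(BJ)/def2-TZVP is the value at B3LYP-D3(BJ)/def2-SVP plus 9.5 kcal/mol, allowing 1.9 kcal/mol, as far as that span reaches from the median; that margin is on the change of level alone. This step by the rule: -57.7 kcal/mol plus 9.5 kcal/mol comes to -48.2 kcal/mol, against -49.8 kcal/mol at B3LYP-D3(BJ)/def2-TZVP; the difference, 1.6 kcal/mol, is inside the margin.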